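The ring of atoms in which the bonds change has five members at the saddle point of the reaction `CC[CH:6]=[N+:4]=[N-:2].C/[CH:1]=[CH:9]/C=O>>CC[C@@H:6]1[N:4]=[N:2][C@@H:9](C=O)[C@@H:1]1C`: C6, N4, N2, C9 and C1, with the ring closing between C1 and C6. The diazo compound `CC[CH:6]=[N+:4]=[N-:2]` contributes a chain of three of these atoms: C6, which bears an ethyl group and one hydrogen, then N4 in the middle, then N2 at the end. As drawn, N4 has a formal plus charge and N2 a formal minus charge. The aldehyde `C/[CH:1]=[CH:9]/C=O` contributes the two carbons of its carbon-carbon double bond: C1, which bears the methyl group, and C9, which bears the formyl group. That double bond is drawn trans. Reading the labels across the arrow, C6 ends up bonded to C1 and N2 ends up bonded to C9, so the methyl-bearing carbon is joined to the carbon end of the chain and the formyl-bearing carbon to the nitrogen end. Two bonds form, C6-C1 and N2-C9, in the same step. On the chain, C6-N4 drops to a single bond; on the aldehyde, C1-C9 drops to a single bond. The formal charges on N4 and N2 are gone in the product `CC[C@@H:6]1[N:4]=[N:2][C@@H:9](C=O)[C@@H:1]1C`, which is neutral at every atom as drawn. This product has a five-membered ring with two adjacent nitrogens joined by a double bond, and its three ring carbons, C6, C9 and C1, are drawn as stereocentres. The formyl group keeps its carbon-oxygen double bond and stands on the ring at C9. At the transition state, the formyl group's carbonyl is s-cis to the reacting C1-C9 double bond.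

No structure was relaxed in a solvent: each number there rests on single points at the gas-phase geometries and is set against the gas phase; energies are electronic, at B3LYP-D3(BJ)/def2-SVP, the barrier counted from the complex of the two partners; 0.5 kcal/mol or less counts as about the same. For this step the calculation gives a barrier of 11.0 kcal/mol in the gas phase. Acetonitrile lowers the barrier by 1.1 kcal/mol in the conductor-like model and lowers it by 0.8 kcal/mol in SMD. The formyl group on C9 lies outside the ring of five reacting atoms at the saddle point. Toluene lowers the barrier by 0.6 kcal/mol in the conductor-like model and lowers it by 0.2 kcal/mol in SMD: the second counts as about the same as in the gas phase. Acetonitrile and toluene leave the barrier about where the other does, 0.5 kcal/mol apart, both in the conductor-like model. By charge is meant the IAO charge. The labelled atoms are C6, N4 and N2 of the diazo chain and C1 and C9 of the aldehyde's carbon-carbon double bond: at them C6-C1 and N2-C9 form, C6-N4 drops to a single bond, C1-C9 drops to a single bond, and N4-N2 is drawn as a double bond on both sides of the arrow. The labelled atoms bear 0.21 e less charge, whatever its sign, at the transition state than at the reactant end of the path. In every 100 steps computed alike whose labelled atoms bear over 0.10 e less charge, signs aside, at the transition state, acetonitrile in the conductor-like model lowers the barrier in 31, raises it in 31 and leaves it about the same in 38: this step belongs to the 31 with the lower barrier; in SMD acetonitrile lowers this step's barrier.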